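`C=CC[N+:1](=[CH2:9])[O-:2].CO[C:3](C)=[CH2:7]`

Notes to self, bookkeeping of bonds before anything else. C9-C7 forms and O2-C3 forms; those are the two new bonds. In the drawing, C9-N1 drops to a single bond and C7-C3 drops to a single bond as well. No bond is marked as breaking.

The two partners are `C=CC[N+:1](=[CH2:9])[O-:2]` and `CO[C:3](C)=[CH2:7]`. In the former, N1 carries the formal positive charge, O2 the negative one, and C9 is the methylene end on N1; the allyl group on N1 stays as it is. In the other partner, C7 is the methylene end and C3 carries both the methyl and the methoxy group. C9 joins C7 and O2 joins C3, so a ring closes, and the product is `C=CC[N:1]1[CH2:9][CH2:7][C@@:3](C)(OC)[O:2]1`. As drawn, that product holds a five-membered ring with N1 next to O2, and C3 has become a stereocentre bearing two oxygen atoms.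

At the saddle point the reacting atoms form a ring of five atoms, and the shape is exo. Endo and exo go by the alkene's methyl group here, and not by its ether group. The geometry of that saddle point, like those of the minima on both sides, was found at B3LYP-D3(BJ)/def2-SVP in the gas phase. All other levels below are single points on those geometries.

Open questions for these notes. How high is the barrier at the geometry's own level? What does each of the other three levels make of the same structures? How far does each of them stand from the geometry's own level, and in which direction?

Convention, said once: what follows is electronic energy at B3LYP-D3(BJ)/def2-SVP in the gas phase wherever nothing else is named, with each barrier counted from the separated molecules.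

Barriers, all four side by side: on the geometries optimised at B3LYP-D3(BJ)/def2-SVP, the saddle point's and those of the minima on both sides, the barrier in electronic energy above the separated molecules in the gas phase comes to 6.5 kcal/mol at B3LYP-D3(BJ)/def2-SVP, 13.5 kcal/mol at M06-2X/def2-TZVP, 12.2 kcal/mol at ωB97X-D/6-311+G(d,p) and 9.1 kcal/mol at ωB97X-D/def2-SVP.

Reaction energies get their own paragraph. For the ring closure the geometry's own level yields a reaction energy of -35.1 kcal/mol in electronic energy between the separate, relaxed molecules of the two sides at B3LYP-D3(BJ)/def2-SVP in the gas phase. Next in my list stands a reaction energy of -37.0 kcal/mol in electronic energy between the separate, relaxed molecules of the two sides at M06-2X/def2-TZVP//B3LYP-D3(BJ)/def2-SVP in the gas phase. Then comes a reaction energy of -36.7 kcal/mol in electronic energy between the separate, relaxed molecules of the two sides at ωB97X-D/6-311+G(d,p)//B3LYP-D3(BJ)/def2-SVP in the gas phase. The fourth entry is a reaction energy of -42.1 kcal/mol in electronic energy between the separate, relaxed molecules of the two sides at ωB97X-D/def2-SVP//B3LYP-D3(BJ)/def2-SVP in the gas phase.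

Now the shifts against the geometry's own level, same order of levels. To start, in electronic energy in the gas phase, the change from B3LYP-D3(BJ)/def2-SVP to M06-2X/def2-TZVP//B3LYP-D3(BJ)/def2-SVP raises the barrier, counted from the separated molecules, by 7.1 kcal/mol. Likewise, in electronic energy in the gas phase, the change from B3LYP-D3(BJ)/def2-SVP to ωB97X-D/6-311+G(d,p)//B3LYP-D3(BJ)/def2-SVP raises the barrier, counted from the separated molecules, by 5.7 kcal/mol. And to finish, in electronic energy in the gas phase, the change from B3LYP-D3(BJ)/def2-SVP to ωB97X-D/def2-SVP//B3LYP-D3(BJ)/def2-SVP raises the barrier, counted from the separated molecules, by 2.6 kcal/mol.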